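Notes to self on `C=[CH:4][O:5]/[C:7](N)=[CH:1]/C>>C=[CH:4][CH:1](C)[C:7](N)=[O:5]`. The forecaster could see the drawn structures, the list of bonds that change, and the level and medium of the calculation. It could see no energy, no length and no bond order from that calculation.

What the drawings say. The reactant is `C=[CH:4][O:5]/[C:7](N)=[CH:1]/C` and the product is `C=[CH:4][CH:1](C)[C:7](N)=[O:5]`, one molecule on each side. C4 is a vinyl carbon bonded to O5. O5 is bonded to C7, which carries the amino group and a double bond to C1, and C1 carries a methyl group. In the product C4 is bonded to C1 and no longer to O5. So C4-C1 forms and C4-O5 breaks. C7-O5 rises to a double bond, and C7-C1 drops to a single bond. The reacting atoms C4, O5, C7 and C1 make a ring of four atoms at the saddle point.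

Now the forecast. The forecaster mistakenly pictured a cyclic shift over six atoms with a chair-like saddle point, though the drawn shift runs over only four atoms. It reasoned that the amino group on C7 would push electron density toward C1 and make C1 a better partner for C4. It thought that the same group would steady positive charge building on C7 as the carbon-oxygen bond gives. The barrier was therefore expected to sit below that of a parent ether lacking the amino group. The forecaster judged that the methyl group on C1 would add only slightly to it. For the geometry, the forecaster argued that the donor should make the saddle point dissociative. The breaking bond was expected to be stretched beyond its normal length, and the forming bond was expected to be still long. The forecaster concluded that both changes would be partial, so it guessed a central transition state.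

Next, what the calculation gives, geometry before energy. The saddle point has C4-C1 at 2.02 Å and C4-O5 at 1.69 Å at the transition state. A convention for what comes next: charges are IAO charges and bond orders are Wiberg bond orders in the IAO basis, at B3LYP-D3(BJ)/def2-SVP on the data set's geometries. At that geometry the calculation gives a C4-C1 bond order of 0.49 at the transition state and a C4-O5 bond order of 0.58. The other two ring bonds show a C7-O5 bond order of 1.31 and a C7-C1 bond order of 1.20. On how far each has come: C4-C1 has made 48% of its change in bond order, and C4-O5 has made 44% of its change in bond order. As for the pair, on average the two forming and breaking bonds stand at 46% of their change in bond order. The charges come out as 0.06 e on C4, -0.38 e on O5 and -0.29 e on C1.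

Now the energies, with the convention up front: what follows is electronic energy at B3LYP-D3/TZVP in the gas phase wherever nothing else is named, with each barrier counted from the reactant as the data set optimised it on its own. The energies are the RGD1 data set's own, at B3LYP-D3/TZVP; the set assigned the saddle point to this reaction with a trained classifier and reports no path followed from it at a DFT level; bond orders and charges are ours, at B3LYP-D3(BJ)/def2-SVP on the data set's geometries. The calculation gives a barrier of 51.5 kcal/mol in electronic energy at B3LYP-D3/TZVP in the gas phase (above the reactant as the data set optimised it on its own). Between the two sides it gives a reaction energy of -32.5 kcal/mol in electronic energy at B3LYP-D3/TZVP in the gas phase (between the molecules of the two sides, each as the data set optimised it on its own). For the way back it gives a reverse barrier of 84.0 kcal/mol in electronic energy at B3LYP-D3/TZVP in the gas phase (above the product as the data set optimised it on its own).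

Verdicts, item by item. On the barrier: the blind forecast of 23.0 kcal/mol for the barrier in electronic energy at B3LYP-D3/TZVP in the gas phase (above the reactant as the data set optimised it on its own) came out 28.5 kcal/mol too low. On the forming bond: the blind forecast of 2.35 Å for C4-C1 at the transition state came out 0.33 Å too long. On the breaking bond: the forecast of 2.05 Å for C4-O5 came out 0.36 Å too long. On the look of the saddle point: the blind forecast that the transition state would be central holds: the transition state is central.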